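The step to follow is `C/[CH:9]=[CH:4]\C.N=[C:7]=[C:8]=N>>[H]/N=[C:7]1/[C:8](=N/[H])[CH:9](C)[CH:4]1C`. In `C/[CH:9]=[CH:4]\C` the two reacting carbons C9 and C4 share a double bond, and each of them bears one methyl group and one hydrogen. In `N=[C:7]=[C:8]=N` the reacting carbons C7 and C8 are joined to each other by a double bond, and each is also doubly bonded to a nitrogen that carries a hydrogen.

Which bonds must change on the way to `[H]/N=[C:7]1/[C:8](=N/[H])[CH:9](C)[CH:4]1C`? C4-C7 forms and C9-C8 forms. C4-C9 drops to a single bond, and C7-C8 drops to a single bond as well. The two carbon-nitrogen double bonds and the two methyl groups are still there in the product, on the same carbons.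

What shape does the saddle point have? The four reacting atoms C4, C7, C8 and C9 form a ring of four atoms there. The saddle point and the minima on both sides of it were optimised at B3LYP-D3(BJ)/def2-SVP, and every other level named below is a single point on those structures.

How high is the climb from the two molecules to this saddle point? A convention comes ahead of the answer: energies are given in electronic energy at B3LYP-D3(BJ)/def2-SVP in the gas phase, unless something else is named, and a barrier is counted from the separated molecules. The calculation gives a 9.5 kcal/mol barrier in electronic energy above the separated molecules at B3LYP-D3(BJ)/def2-SVP in the gas phase.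

What does the same functional give once its dispersion term is left out? The calculation gives a 16.8 kcal/mol barrier in electronic energy above the separated molecules at B3LYP/def2-SVP//B3LYP-D3(BJ)/def2-SVP in the gas phase. On the part of that term, at B3LYP-D3(BJ)/def2-SVP, in electronic energy, the D3(BJ) dispersion term lowers the barrier, counted from the separated molecules, by 7.3 kcal/mol.

What do the two other functionals, each with its own basis set, give for the same climb? One of them yields a 12.2 kcal/mol barrier in electronic energy above the separated molecules at M06-2X/def2-TZVP//B3LYP-D3(BJ)/def2-SVP in the gas phase. The other yields a 12.3 kcal/mol barrier in electronic energy above the separated molecules at ωB97M-V/def2-TZVP//B3LYP-D3(BJ)/def2-SVP in the gas phase.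

How do these two stand against the level of the optimisation? According to the calculation, going from B3LYP-D3(BJ)/def2-SVP to M06-2X/def2-TZVP//B3LYP-D3(BJ)/def2-SVP, in electronic energy in the gas phase, raises the barrier, counted from the separated molecules, by 2.7 kcal/mol. In the same way, going from B3LYP-D3(BJ)/def2-SVP to ωB97M-V/def2-TZVP//B3LYP-D3(BJ)/def2-SVP, in electronic energy in the gas phase, raises the barrier, counted from the separated molecules, by 2.7 kcal/mol.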